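What happens when `COc1cccc([S:6][OH:1])c1` meets `[CH:3]#[C:8]C`, and which alkyne carbon ends up carrying the sulfur?

Start with the bonds that have to change, and let us go slowly from the drawings to the numbers. O1-H1 breaks on either route, and S6 and H1 each have to find a new partner on the alkyne, at C3 or at C8. C3 is the terminal carbon and carries one hydrogen of its own; C8 carries the methyl group. One alkyne carbon takes sulfur and the other takes hydrogen, and there are two ways to share them out.

On one route C8-S6 forms and C3-H1 forms, and O1-H1 breaks in the same step: `C[C:8]#[CH:3].COc1cccc([S:6][OH:1])c1>>COc1cccc([S@:6]([C:8](C)=[CH2:3])=[O:1])c1`. The product is `[CH2:3]=[C:8](C)[S@:6](=[O:1])c1cccc(OC)c1`, with sulfur and the methyl group on one carbon and a methylene end on the other. On the other route C3-S6 forms and C8-H1 forms, and again O1-H1 breaks: `C[C:8]#[CH:3].COc1cccc([S:6][OH:1])c1>>COc1cccc([S@@:6](/[CH:3]=[CH:8]/C)=[O:1])c1`. The product here is `C/[CH:8]=[CH:3]/[S@@:6](=[O:1])c1cccc(OC)c1`, with sulfur on C3, and with H1 and the methyl group on C8.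

Check the hydrogen counts yourself: in the drawing with sulfur on C8, H1 ends on C3, and in the other drawing it ends on C8. O1 stays on S6 on each route, and the ring with its methoxy group stays on S6 too. Two starting molecules become one, so each product contains every atom of the pair. C3-C8 is drawn triple in the alkyne and double in each product, and O1-S6 goes from single to double.

Three questions are open. How far has each of these bonds come at the transition state of each route? How high does each barrier stand above the separated molecules? And which route does the calculation favour?

For what follows, by bond order is meant the Wiberg bond order in the IAO basis, at B3LYP-D3(BJ)/def2-SVP. Now read each list of distances in the same way: the new bond to hydrogen, the new bond between carbon and sulfur, and then O1-H1.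

Take the route to C8. The optimised structure there has C3-H1 at 1.40 Å and C8-S6 at 2.45 Å and O1-H1 at 1.20 Å at the transition state of the sulfur at more substituted carbon path.

Now turn to the route to C3, where the two alkyne carbons swap their roles. Its optimised structure has C8-H1 at 1.42 Å and C3-S6 at 2.37 Å and O1-H1 at 1.18 Å at the transition state of the sulfur at less substituted carbon path.

Next come the heights. Unless the sentence names something else, read every energy as electronic energy at ωB97M-V/def2-TZVP on geometries from B3LYP-D3(BJ)/def2-SVP in the gas phase and every barrier as measured from the separated molecules. Both routes start from the same two molecules, and that lets their barriers stand side by side. In the calculation, from the sulfur at less substituted carbon path to the sulfur at more substituted carbon path the barrier in electronic energy above the separated molecules at ωB97M-V/def2-TZVP//B3LYP-D3(BJ)/def2-SVP in the gas phase goes down by 3.9 kcal/mol, from 16.5 kcal/mol to 12.6 kcal/mol. For this pair of routes, the sulfur at more substituted carbon path is favoured over the sulfur at less substituted carbon path, of the paths computed.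

What sets the two transition states apart? Take the hydrogen transfer on the route to C8, and then its sulfur bond: O1-H1 and C3-H1 are about equally far along at the transition state of the sulfur at more substituted carbon path, and O1-H1 and C8-S6 are about equally far along at the transition state of the sulfur at more substituted carbon path. For the hydrogen transfer on the route to C3, O1-H1 and C8-H1 are about equally far along at the transition state of the sulfur at less substituted carbon path.

Where do these two structures stand along their paths? The transition state is central in both paths. Set next to each other, the two paths are about the same in the O1-H1 distance, the mean share of their change in bond order that the three forming and breaking bonds have made and the synchronicity, all at the transition state.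

Each route ends at its own product, and the two products are isomers. Between the two reactions, the reaction energy in electronic energy between the separate, relaxed molecules of the two sides at ωB97M-V/def2-TZVP//B3LYP-D3(BJ)/def2-SVP in the gas phase on the sulfur at more substituted carbon path, -29.9 kcal/mol, is lower than that on the sulfur at less substituted carbon path, -28.7 kcal/mol.

And how far does the gap between the barriers hang on the level of theory? The barrier in electronic energy above the separated molecules at B3LYP-D3(BJ)/def2-SVP in the gas phase on the sulfur at more substituted carbon path, 6.4 kcal/mol, is lower than that on the sulfur at less substituted carbon path, 11.1 kcal/mol.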